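In `Fc1ccccc1[C@@H:8]([F:7])[CH2:6][SiH3:2]>>Fc1ccccc1[CH:8]=[CH2:6].[F:7][SiH3:2]`, Si2-F7 has to be made, and Si2-C6 and C8-F7 have to be broken. The step drawn here, read from left to right, is a four-centre beta-elimination of a 2-substituted ethylsilane. On the left is one molecule, a two-carbon chain with silicon at one end and an aromatic ring at the other. C6 is a methylene carbon, bonded to Si2 and to C8. Si2 carries three hydrogens besides C6. C8 carries F7, one hydrogen and the ring, and it is a stereocentre as drawn. The ring has a second fluorine, unlabelled, on the ring carbon next to the one bonded to C8. On the right are two molecules. One is a substituted styrene, with C8 as the ring-side alkene carbon, holding one hydrogen, and C6 as the methylene end. C6-C8 rises to a double bond, and the stereocentre at C8 is gone. The other molecule is fluorosilane, in which Si2 carries F7 and three hydrogens. F7 is the fluorine that passes from C8 to Si2. The energies are electronic, in the gas phase; the geometries come from B3LYP-D3(BJ)/def2-SVP and stay the same at both levels; by reaction energy is meant the difference between the separate, relaxed molecules of the two sides. This step's reaction energy is -14.1 kcal/mol at B3LYP/def2-SVP and -8.5 kcal/mol at B3LYP-D3(BJ)/def2-SVP; the shift is +5.6 kcal/mol. Over 158 counted steps of this class, the shift has a median of +5.8 kcal/mol, eight of ten from +4.3 kcal/mol to +7.7 kcal/mol; this step, one of those counted, lies inside that span. Given a further step of the class, add 5.8 kcal/mol to the value at B3LYP/def2-SVP, and the result estimates that step's reaction energy at B3LYP-D3(BJ)/def2-SVP, give or take 1.9 kcal/mol, that span's farthest reach from its median; the margin is on the shift between the two levels alone, not on how accurate either level is. On this step: -14.1 kcal/mol plus 5.8 kcal/mol gives -8.3 kcal/mol; the value computed at B3LYP-D3(BJ)/def2-SVP is -8.5 kcal/mol; the two values lie 0.2 kcal/mol apart, inside the margin.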